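Student: How high is the barrier for closing `C/[CH:2]=[C:5](C)\[N:6]=[C:3](\C)O` to the ring in `CC1=NC(C)(O)C1C`, and what does the transition state look like?

Tutor: Let me start with what somebody said who had only the two drawings. The forecaster thought at once of an electrocyclic closure of a chain of four atoms, whose two ends would have to turn in the same sense as they meet. The forecaster reasoned that making so small a ring from an open conjugated chain should cost energy. It reasoned that one pi bond would be traded for a bent sigma bond. The forecaster argued that the hydroxyl group on C3 should steady the open chain through its conjugation with the imine nitrogen, and that this support would be gone once the ring is closed. The opening of the ring was thought to be the easy direction, so the forward barrier was expected to be large. From the energy cost of the closure the forecaster inferred that the transition state should look like the ring and not like the chain. The ends were expected to be already pyramidal and turning there, and the new bond was expected to be longer than a full single bond.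

Now read the structures yourself. In `C/[C:3](O)=[N:6]/[C:5](C)=[CH:2]\C` the chain runs from C3 over N6 and C5 to C2. C3 carries a methyl group and the hydroxyl group, C5 a methyl group, C2 a hydrogen and a methyl group. In `C[C:3]1(O)[N:6]=[C:5](C)[CH:2]1C` C3-C2 forms, and a ring of four atoms is closed. C3-N6 drops to a single bond, C5-C2 drops to a single bond, and C5-N6 rises to a double bond.

The geometry comes before the energies. The optimised saddle point shows a C3-C2 distance of 2.21 Å at the transition state, against a C3-C2 distance of 1.58 Å at the product end of the path. On this length, the blind forecast of 2.15 Å for C3-C2 at the transition state was 0.06 Å too short, which counts as a hit. The mode that carries the molecule across the saddle point has a single imaginary frequency of 582i cm-1, and the path has a single stage.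

How far have the bonds come at that point? A word on the bookkeeping: the charges are IAO charges and the bond orders are of Wiberg's kind, in the IAO basis, at B3LYP-D3(BJ)/def2-SVP. The new bond has a bond order of 0.46 for C3-C2 at the transition state, and C3-C2 has covered 48% of the way to its product bond order. Around the ring of four reacting atoms the calculation finds a bond order of 1.29 for C5-C2, a bond order of 1.52 for C5-N6 and a bond order of 1.27 for C3-N6. The blind forecast that the transition state would be late does not hold: the saddle point is central.

The two ends of the chain can be followed by their charges as well. C2 goes from a charge of -0.19 e on C2 at the reactant end of the path to a charge of -0.25 e on C2 at the transition state. C3 goes from a charge of 0.35 e on C3 at the reactant end of the path to a charge of 0.37 e on C3 at the transition state.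

That leaves your question about the height. The convention is this: what follows is electronic energy at ωB97M-V/def2-TZVP on geometries from B3LYP-D3(BJ)/def2-SVP in the gas phase wherever nothing else is named, with each barrier counted from the minimum at the reactant end of the path. Between chain and ring lies a reaction energy of 9.1 kcal/mol in electronic energy between the minima at the two ends of the path at ωB97M-V/def2-TZVP//B3LYP-D3(BJ)/def2-SVP in the gas phase. For the climb to the saddle point, with the saddle point and the minima on both sides kept as optimised at B3LYP-D3(BJ)/def2-SVP, the barrier in electronic energy above the minimum at the reactant end of the path in the gas phase comes to 53.8 kcal/mol at B3LYP-D3(BJ)/def2-SVP, 56.1 kcal/mol at M06-2X/def2-TZVP and 54.0 kcal/mol at ωB97M-V/def2-TZVP. Here the blind forecast of 42.0 kcal/mol for the barrier in electronic energy above the minimum at the reactant end of the path at ωB97M-V/def2-TZVP//B3LYP-D3(BJ)/def2-SVP in the gas phase was 12.0 kcal/mol too low.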